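Bonds to make and break in `N[C:5](=O)[NH:3]C(=O)O[N:4]=[CH2:6]>>N[C:5](=O)[N:4]1OC(=O)[NH:3][CH2:6]1`: C6-N3 and N4-C5 form, N3-C5 breaks, and C6-N4 drops to a single bond. The steps of its class are taken from two public data sets and computed anew: those in which the same pattern of bonds between the same elements forms, breaks and changes in order.

Now the reactant. It is one open chain with no ring anywhere and no formal charges. Starting at one end, an amino group sits on C5, and C5 also carries a doubly bonded oxygen, so C5 is the carbon of a urea unit. C5 is bonded to N3, and N3 carries one hydrogen and a second carbonyl carbon, which has no label. That carbon has its own doubly bonded oxygen and a singly bonded oxygen, and the singly bonded oxygen leads on to N4. N4 is doubly bonded to C6, a methylene end with two hydrogens. So the chain runs from the urea unit through a carbamate link to the oxime of formaldehyde. N3 and N4 are joined through a bridge of two atoms, the unlabelled carbonyl carbon and the oxygen, and no bond of that bridge is among the bonds that change.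

C5 keeps its amino group and its carbonyl oxygen, and its nitrogen partner is N4 in place of N3. At the saddle point the reacting atoms C6, N3, C5 and N4 form a ring of four atoms.

New in the product is a five-membered ring of N4, the oxygen, the carbonyl carbon, N3 and C6. N4 now bears C5 outside the ring, N3 keeps its hydrogen, and C6 is a methylene between the two nitrogens. Reactant and product are isomers.

Both barriers are electronic energies in the gas phase, counted from the minimum at the reactant end of the path, on geometries from B3LYP-D3(BJ)/def2-SVP. This step's barrier is 63.4 kcal/mol at M06-2X/def2-TZVP and 60.9 kcal/mol at ωB97M-V/def2-TZVP: it moves by -2.5 kcal/mol. That move has a median of -0.8 kcal/mol in its class (101 steps computed alike) and runs from -1.9 kcal/mol to +0.4 kcal/mol in eight of ten: this step lies under the lower end of that span. In eight of ten or more of these steps the class's median, added to the barrier at M06-2X/def2-TZVP, gave the barrier at ωB97M-V/def2-TZVP to within 1.2 kcal/mol: on a next step of the class computed alike allow for that much. On this step itself 63.4 kcal/mol with the median added gives 62.6 kcal/mol, 1.7 kcal/mol from the 60.9 kcal/mol at ωB97M-V/def2-TZVP: outside that allowance; without the median added the miss is 2.5 kcal/mol; this step is one of the 101 steps counted.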